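A: Here is the step as drawn: `CN(C)C(=O)[C:8](=[CH2:9])[CH2:5][S:4][C:2]#[N:7]>>CN(C)C(=O)[C:8]([CH2:9][N:7]=[C:2]=[S:4])=[CH2:5]`. In the reactant S4 sits on the methylene C5 and carries the cyano group, with C2 triple-bonded to N7. C5 is joined to C8, which bears the dimethylamide group and a double bond to the methylene end C9.

B: What has to change?

A: N7-C9 forms and S4-C5 breaks, and the reacting atoms form a ring of six atoms at the transition state. C8-C9 drops to a single bond, C5-C8 rises to a double bond, and C2-S4 rises to a double bond.

The step drawn here, read from left to right, is a [3,3]-sigmatropic rearrangement of an allylic cyanate or thiocyanate to an isocyanate or isothiocyanate.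

B: What would one expect from the structures alone?

A: The forecaster reasoned that the nitrogen end would be a competent terminus toward the alkene. It argued that the carbon-sulfur bond would be weak and easy to break. It thought the amide on C8 would have a small net effect since the double bond merely moved from one neighbour of C8 to the other.

B: And the energy of the whole step?

A: The forecaster expected a net release of energy when a strong carbon-nitrogen triple bond and a weak carbon-sulfur single bond gave way to two double bonds. It judged that the organic part would be close to thermoneutral since the alkene stayed disubstituted and conjugated to the amide.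

B: On to the climb itself. What convention do we use?

A: The level is ωB97M-V/def2-TZVP//B3LYP-D3(BJ)/def2-SVP in the gas phase, the energies are given in electronic energy and a barrier is counted from the reactant at its lowest located minimum, unless something else is named.

B: How high is the saddle point?

A: The calculation gives a 29.7 kcal/mol barrier at ωB97M-V/def2-TZVP//B3LYP-D3(BJ)/def2-SVP in the gas phase, in electronic energy, above the reactant at its lowest located minimum. The blind forecast of 26.0 kcal/mol for the barrier in electronic energy above the reactant at its lowest located minimum at ωB97M-V/def2-TZVP//B3LYP-D3(BJ)/def2-SVP in the gas phase was 3.7 kcal/mol too low.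

B: That is the bare electronic energy. What comes next?

A: Zero-point energy enters with a 29.4 kcal/mol barrier at ωB97M-V/def2-TZVP//B3LYP-D3(BJ)/def2-SVP in the gas phase, in electronic energy with zero-point energy, above the reactant at its lowest located minimum.

B: And what is the enthalpy of activation?

A: It is the difference in heat content between the saddle point and the reactant, with vibrational and thermal energy included. Here the step has a 28.8 kcal/mol barrier at ωB97M-V/def2-TZVP//B3LYP-D3(BJ)/def2-SVP in the gas phase, in enthalpy, above the reactant at its lowest located minimum.

B: And after that?

A: The harmonic treatment yields a 30.4 kcal/mol barrier at ωB97M-V/def2-TZVP//B3LYP-D3(BJ)/def2-SVP in the gas phase, in free energy (harmonic, 1 atm), above the reactant at its lowest located minimum. The low-mode treatment yields a 30.0 kcal/mol barrier at ωB97M-V/def2-TZVP//B3LYP-D3(BJ)/def2-SVP in the gas phase, in free energy (low modes after Grimme, 1 atm), above the reactant at its lowest located minimum. The change of standard state brings a 30.4 kcal/mol barrier at ωB97M-V/def2-TZVP//B3LYP-D3(BJ)/def2-SVP in the gas phase, in free energy (harmonic, 1 M), above the reactant at its lowest located minimum and a 30.0 kcal/mol barrier at ωB97M-V/def2-TZVP//B3LYP-D3(BJ)/def2-SVP in the gas phase, in free energy (low modes after Grimme, 1 M), above the reactant at its lowest located minimum.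

B: What about the same geometries at other levels?

A: One set of structures, the saddle point and the minima on both sides as optimised at B3LYP-D3(BJ)/def2-SVP, gives a barrier in electronic energy above the reactant at its lowest located minimum in the gas phase of 21.4 kcal/mol at B3LYP-D3(BJ)/def2-SVP, 20.4 kcal/mol at B3LYP-D3(BJ)/6-31G(d), 28.0 kcal/mol at M06-2X/6-311+G(d,p) and 29.7 kcal/mol at ωB97M-V/def2-TZVP.

B: Set those beside the geometry's own level.

A: In the first comparison, with B3LYP-D3(BJ)/def2-SVP as the reference, B3LYP-D3(BJ)/6-31G(d)//B3LYP-D3(BJ)/def2-SVP moves the barrier, counted from the reactant at its lowest located minimum, by no more than 1.0 kcal/mol, in electronic energy in the gas phase: the two values count as about the same. In the second, with B3LYP-D3(BJ)/def2-SVP as the reference, M06-2X/6-311+G(d,p)//B3LYP-D3(BJ)/def2-SVP gives a barrier, counted from the reactant at its lowest located minimum, that is 6.6 kcal/mol higher, in electronic energy in the gas phase.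

B: Where does the step lead?

A: The path shows a reaction energy of -9.7 kcal/mol at B3LYP-D3(BJ)/def2-SVP in the gas phase, in electronic energy, between the minima at the two ends of the path. It also shows a reaction energy of -1.6 kcal/mol at ωB97M-V/def2-TZVP//B3LYP-D3(BJ)/def2-SVP in the gas phase, in electronic energy, between the minima at the two ends of the path. The step has a reaction energy of -2.9 kcal/mol at ωB97M-V/def2-TZVP//B3LYP-D3(BJ)/def2-SVP in the gas phase, in electronic energy, between the reactant and the product, each at its lowest located minimum. The blind forecast of -6.0 kcal/mol for the reaction energy in electronic energy between the reactant and the product, each at its lowest located minimum at ωB97M-V/def2-TZVP//B3LYP-D3(BJ)/def2-SVP in the gas phase was 3.1 kcal/mol too low.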